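Bonds to make and break in `CC(C)[C-:3]([CH:4]=[CH2:5])[N+:7]#[C:1]C>>CC(C)[C:3]1=[CH:4][CH2:5][C:1](C)=[N:7]1`: C1-C5 forms between the vinyl end C5 and the nitrile carbon C1, C4-C5 drops to a single bond, C3-C4 rises to a double bond, and no bond breaks outright. The starting molecule is an open-chain nitrile ylide with two formal charges: C3 is the carbanion carbon and N7 the positive nitrogen, triple-bonded to C1. Three groups matter here. C3 carries an isopropyl group and the vinyl group, which is C4 and its methylene end C5, and C1 carries a methyl group. In the product the carbon-nitrogen triple bond has become a double bond, and both formal charges are gone. The new ring has five atoms, one of them nitrogen. C5 is now a ring methylene, and C1 is an imine carbon bonded to it.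

42 reactions that we have computed ourselves make up a card (a summary in numbers, counted over reactions of one class) of this reaction's class: each is, as drawn, a 1,5-electrocyclisation of a C-vinyl nitrile ylide; these reactions all start from a C-vinyl nitrile ylide with methyl on the nitrile carbon and a second group on the carbanion carbon. Energies are electronic energies at ωB97M-V/def2-TZVP//B3LYP-D3(BJ)/def2-SVP in the gas phase; a barrier counts from the minimum at the reactant end of the path. The barriers on the card centre on a median of 8.9 kcal/mol and, for eight of ten, stay between 7.8 kcal/mol and 9.3 kcal/mol. Tried on its own members, each left out in turn, the median of the others misses the calculated barrier by 0.4 kcal/mol on the mean; 98% of these estimates lie within two kcal/mol. The estimate for this reaction is 8.9 kcal/mol: the median of the members beside it. Calculated, this reaction's barrier is 9.2 kcal/mol. Among the card's barriers this one lies at the upper edge of the span that holds eight of ten, within 0.1 kcal/mol of that end. 0.3 kcal/mol too low: so the estimate came out, a miss smaller than the card's mean error of 0.4 kcal/mol. At the saddle point, for C1-C5 the card's middle eight tenths run from 2.41 Å to 2.47 Å, the card's estimate is 2.43 Å, the calculated length 2.45 Å.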